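The bonds to be made and broken stand in `[H]/N=[C:1](\C)[N+:3](=[CH2:4])[CH2-:2]>>[H]/N=[C:1](\C)[CH2:2][N:3]=[CH2:4]`: C2-C1 forms and C1-N3 breaks. A class here gathers steps in which the same bonds change; in this step a carbon-carbon bond forms and a carbon-nitrogen bond breaks; its fellow members are steps that start from one molecule, from a public data set, recomputed here. Membership goes by the changing bonds and by which of them share an atom, not by what else the molecule bears; the largest member has 10 non-hydrogen atoms. The reactant is an open-chain, overall neutral molecule with separated formal charges: N3 carries the positive charge and C2, a methylene carbon, the negative one. N3 has three carbon neighbours. It is joined to C1 and to C2 by single bonds and to the methylene carbon C4 by a double bond. C1 is the carbon of an imine unit: it bears a methyl group, a double bond to a nitrogen that carries one hydrogen, and the bond to N3. The step transfers C1, with its methyl group and imine nitrogen, from N3 to C2. At the saddle point C1, C2 and N3 form a three-membered ring, and C4 lies outside it. New in the product is the C2-C1 bond: C2 is now an uncharged methylene carbon between C1 and N3, C1 bears C2 in the place of N3, and N3, also uncharged, has two neighbours, C2 and C4. Counted from the minimum at the reactant end of the path: electronic energies, gas phase, geometries from B3LYP-D3(BJ)/def2-SVP throughout. At M06-2X/def2-TZVP this step's barrier is 28.9 kcal/mol, at ωB97M-V/def2-TZVP 29.4 kcal/mol: a move by +0.5 kcal/mol. Its class, 155 steps computed alike, has a median of -0.4 kcal/mol for that change, with eight of ten from -1.3 kcal/mol to +1.2 kcal/mol: this step lies inside that span. The class's median move is small, -0.4 kcal/mol, so it is the allowance that counts; what carries over to a next step computed alike is the barrier at M06-2X/def2-TZVP plus the class's median, with an allowance of 1.6 kcal/mol, as an estimate of the barrier at ωB97M-V/def2-TZVP: it held in eight of ten or more of these steps. Left as it stands, this step's 28.9 kcal/mol at M06-2X/def2-TZVP lies 0.5 kcal/mol from its barrier at ωB97M-V/def2-TZVP; adding the median gives 28.5 kcal/mol and leaves 0.9 kcal/mol: within the allowance; on this step the median added makes the miss larger, not smaller. This step is itself among the 155 steps counted.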